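I start with what the drawing gives me. The methoxymethyl member is `COC[C:5]1=[CH:8][C:6](=O)[C@H:1]1[Si](C)(C)C` and the fluoro member is `C[Si](C)(C)[C@H:1]1[C:6](=O)[CH:8]=[C:5]1F`. Each is a ring of four atoms: C1, C5, C8 and C6. C6 is the carbonyl carbon. C1 carries the trimethylsilyl group and a hydrogen. C5 and C8 share the ring double bond. The one change sits on C5, next to C1, and C1 is one end of the bond that breaks.

I write the step out for the first member: `COC[C:5]1=[CH:8][C:6](=O)[C@H:1]1[Si](C)(C)C>>COC/[C:5]([CH:8]=[C:6]=O)=[CH:1]/[Si](C)(C)C`. C6-C1 breaks. C6-C8 rises to a double bond, C5-C1 rises to a double bond, and C8-C5 drops to a single bond. The ring is gone and a ketene stands in its place. The same four bonds change in the fluoro member.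

What should the group on C5 do? The forecaster reasoned that fluorine would push a lone pair through C8 into the carbonyl. It expected that push to stabilize the closed ring. It thought fluorine would be less comfortable in the diene-type fragment of the transition state, and that its donation would be less rewarded there. It also assumed that fluorine would favor a four-membered ring over the open chain. The forecaster argued that all this should raise the barrier of the fluoro member. The forecaster pictured methoxymethyl as a near-plain alkyl group with no lone pair conjugated to C5. It concluded that the methoxymethyl member would have the lower barrier. The forecaster judged that the gap would be moderate.

Unless something else is named, an energy here is an electronic energy at ωB97M-V/def2-TZVP on geometries from B3LYP-D3(BJ)/def2-SVP in the gas phase, and a barrier is counted from the reactant at its lowest located minimum. The barriers come now. The blind forecast that the methoxymethyl member would have the lower barrier does not hold: the barrier in electronic energy above the reactant at its lowest located minimum at ωB97M-V/def2-TZVP//B3LYP-D3(BJ)/def2-SVP in the gas phase for the fluoro member, 20.7 kcal/mol, is lower than that for the methoxymethyl member, 23.2 kcal/mol. On the gap, the blind forecast of 2.0 kcal/mol for the gap by which the methoxymethyl member would lie below the other, both barriers taken in electronic energy above the reactant at its lowest located minimum at ωB97M-V/def2-TZVP//B3LYP-D3(BJ)/def2-SVP in the gas phase, came out 4.5 kcal/mol too large. From one member to the other, the barrier in electronic energy above the reactant at its lowest located minimum at ωB97M-V/def2-TZVP//B3LYP-D3(BJ)/def2-SVP in the gas phase of the fluoro member lies 2.5 kcal/mol below that of the methoxymethyl member.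

The method of the geometries gets a look too. The barrier in electronic energy above the reactant at its lowest located minimum at B3LYP-D3(BJ)/def2-SVP in the gas phase for the fluoro member, 18.2 kcal/mol, is lower than that for the methoxymethyl member, 21.7 kcal/mol.

Now I turn to the transition states themselves. Bond orders are Wiberg bond orders in the IAO basis and charges are IAO charges, at B3LYP-D3(BJ)/def2-SVP. I ask about C6-C1, the bond that breaks, and about its carbonyl end C6. The two members are about the same in the share of its change in bond order that C6-C1 has made and the charge on C6, all at the transition state. Along the path, the transition state is central in both members.

I look at where the step ends. The reaction energy in electronic energy between the separate, relaxed molecules of the two sides at ωB97M-V/def2-TZVP//B3LYP-D3(BJ)/def2-SVP in the gas phase for the methoxymethyl member, -2.5 kcal/mol, and that for the fluoro member, -2.6 kcal/mol, are about the same.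

I come to C1, the atom beside the varied group. The charge on C1 at the transition state of the methoxymethyl member, -0.51 e, is more positive than that at the transition state of the fluoro member, -0.55 e.

Does the charge on C1 go along with the barrier in this pair?

In this pair the lower barrier in electronic energy above the reactant at its lowest located minimum at ωB97M-V/def2-TZVP//B3LYP-D3(BJ)/def2-SVP in the gas phase goes with the more negative charge on C1 at the transition state.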